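`COC(=O)O[C:9]1=[CH:2][C@H:3](C)[S:7](=O)(=O)[CH2:5]1`

At the reactant end of the path stands a five-membered ring of one sulfur atom and four carbon atoms. Going round the ring, S7 is bonded to C3, C3 to C2, C2 to C9, C9 to C5, and C5 back to S7. S7 carries two doubly bonded oxygen atoms. C3 is a stereocentre bearing a methyl group and one hydrogen, and C5 is a methylene carbon. C2 bears one hydrogen and is joined to C9 by the double bond of the ring. C9 carries the oxygen of a methyl carbonate group, which stands outside the ring. Written out, the reaction is `COC(=O)O[C:9]1=[CH:2][C@H:3](C)[S:7](=O)(=O)[CH2:5]1>>COC(=O)O[C:9](/[CH:2]=[CH:3]\C)=[CH2:5].O=[S:7]=O`. As drawn, from left to right, this step is a cheletropic loss of sulfur dioxide from a 3-sulfolene to a diene.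

Comparing the two sides of this drawing gives the bookkeeping. C3-S7 and C5-S7 break, and S7 departs with its two oxygen atoms as a separate molecule. C3-C2 rises to a double bond, C9-C5 rises to a double bond, and C2-C9 drops to a single bond. The ring is gone on the right-hand side: the four carbon atoms form an open chain with the methyl group at one end, and the carbonate oxygen stays on C9 throughout. C3, a stereocentre on the left, is a doubly bonded carbon on the right.

Four things stay open. How high does the energy climb on the way from the ring to the two molecules on the right? Where along the stretch of bond change does the transition state lie? In how many stages do the bonds change? And at which point of that stretch does each of the two breaking bonds reach half of its change?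

Numbers now enter the account, and energies are given in electronic energy at B3LYP-D3(BJ)/def2-SVP in the gas phase, unless something else is named, and a barrier is counted from the minimum at the reactant end of the path. For the breaking bonds, the bond orders are of Wiberg's kind, in the IAO basis. The atoms to watch are S7 and its two carbon neighbours, C3 and C5. At the top of the climb, the distances from sulfur to these carbons show where the ring stands. 50% into the stretch of the path in which the bonds change, the electronic energy at B3LYP-D3(BJ)/def2-SVP in the gas phase stands at 22.8 kcal/mol above the minimum at the reactant end of the path; C3-S7 is 2.46 Å long (bond order 0.27), C5-S7 is 2.26 Å long (0.38). The transition state comes at 50% of the stretch of the path in which the bonds change, and judged by how far the bond changes have come, the transition state is central.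

The height of the climb is the next thing to settle. For this step the calculation gives a barrier in electronic energy above the minimum at the reactant end of the path at B3LYP-D3(BJ)/def2-SVP in the gas phase that comes to 22.8 kcal/mol. Beside it stands a barrier in electronic energy above the minimum at the reactant end of the path at ωB97M-V/def2-TZVP//B3LYP-D3(BJ)/def2-SVP in the gas phase that comes to 37.4 kcal/mol.

What remains is how the bonds move through this stretch. Along the path the bonds change in one stage. For the two bonds to sulfur, C3-S7 reaches half of its change at 41% of the stretch of the path in which the bonds change, and C5-S7 reaches half of its change at 49% of that stretch.

The remaining place to look is the end of the stretch, at the same two distances from sulfur. 100% into the stretch of the path in which the bonds change, the electronic energy at B3LYP-D3(BJ)/def2-SVP in the gas phase stands at 10.3 kcal/mol above the minimum at the reactant end of the path; C3-S7 is 2.98 Å long (bond order 0.03), C5-S7 is 2.76 Å long (0.08). The point at 100% of that stretch is not the path's end: its energy stands 7.3 kcal/mol above the minimum at the product end of the path. The step comes with a 3.0 kcal/mol reaction energy in electronic energy between the minima at the two ends of the path at B3LYP-D3(BJ)/def2-SVP in the gas phase. B3LYP-D3(BJ)/def2-SVP puts this step's reaction energy too low: on the same geometries ωB97M-V/def2-TZVP gives +15.4 kcal/mol.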